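On seeing the two structures, `[H]/N=[CH:4]\N` and `C=[C:6]=[C:3](C)[N:5]=[CH2:7]`, the forecaster pictured a group transfer of ene type running through a six-membered ring of reacting atoms. What the drawings require is plain enough. C4-H4 breaks, C7-H4 forms and C4-C6 forms. In the second molecule C7-N5 drops to a single bond, C3-N5 rises to a double bond and C3-C6 drops to a single bond. The ring of reacting atoms runs through H4, C4, C6, C3, N5 and C7.

Now the reasoning toward the height of the climb. The forecaster reasoned that the amino group would make C4 electron rich and H4 hydride-like, but it was mistaken about C4: an amidine carbon is electron poor, and the amino group enriches the imine nitrogen instead. It reasoned that C7 should be a natural acceptor for such a hydrogen, and that C6 should be a good electrophilic partner for the supposedly electron-rich C4. These polar pairings were expected to bring the barrier below that of a purely hydrocarbon case. The forecaster argued that breaking a bond to hydrogen in a cyclic array would still cost energy, and that lining up the linear allene with the planar amidine would add to the cost.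

On geometry, the forecaster thought that the new bond to hydrogen would be stretched beyond a normal length while the new carbon-carbon bond would still be long. The forecaster judged that the hydrogen would be roughly midway in its transfer, so the transition state was expected to be central.

Names for my notes: partner A is `[H]/N=[CH:4]\N`, which bears H4 and C4, and partner B is `C=[C:6]=[C:3](C)[N:5]=[CH2:7]`, which bears C3, N5, C6 and C7. On the course of the reaction, the path has a single stage. The calculated saddle point has C4-C6 at 2.06 Å and C7-H4 at 1.52 Å and C4-H4 at 1.27 Å at the transition state. A convention to keep straight: charges are IAO charges and bond orders are Wiberg bond orders in the IAO basis, at B3LYP-D3(BJ)/def2-SVP. On the progress of the bonds, at the transition state, C4-C6, C7-H4 and C4-H4 are about equally far along, and on average the three forming and breaking bonds stand at 37% of their change in bond order at the transition state. Charge flow between the molecules comes next: partner A has given up 0.04 e of charge at the transition state.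

Then the energies, with the convention up front: barriers are counted from the complex of the two partners; unless something else is named they are given in electronic energy, in the gas phase, at ωB97M-V/def2-TZVP//B3LYP-D3(BJ)/def2-SVP. The calculation gives a barrier of 44.0 kcal/mol in electronic energy above the complex of the two partners at ωB97M-V/def2-TZVP//B3LYP-D3(BJ)/def2-SVP in the gas phase. For the change across the whole step it gives a reaction energy of -35.4 kcal/mol in electronic energy between the minima at the two ends of the path at ωB97M-V/def2-TZVP//B3LYP-D3(BJ)/def2-SVP in the gas phase. Splitting the saddle point into its two bent molecules, the electronic distortion energy of partner B at B3LYP-D3(BJ)/def2-SVP in the gas phase, 31.0 kcal/mol, is larger than that of partner A, 21.1 kcal/mol. Against that cost the calculation sets an electronic interaction energy of -23.1 kcal/mol between the two distorted partners at the transition state at B3LYP-D3(BJ)/def2-SVP in the gas phase.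

Verdicts, item by item. On the barrier: the blind forecast of 28.0 kcal/mol for the barrier in electronic energy above the complex of the two partners at ωB97M-V/def2-TZVP//B3LYP-D3(BJ)/def2-SVP in the gas phase came out 16.0 kcal/mol too low. On the carbon-carbon distance: the blind forecast of 2.15 Å for C4-C6 at the transition state came out 0.09 Å too long, which counts as a hit. On the distance to the hydrogen: the forecast of 1.45 Å for C7-H4 came out 0.07 Å too short, which counts as a hit. On the position of the transition state: the blind forecast that the transition state would be central does not hold: the transition state is early.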